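The reactant `[C-:2]#[N+:6][c:8]1ccc([N+](=O)[O-])cc1` has a six-membered carbon ring with two groups on it: the isocyano group and, at the opposite position, the nitro group. C8 is the ring carbon that bears the isocyano group, and its other neighbours are two ring carbons, each carrying hydrogen. N6 stands on C8 with a formal positive charge, and C2 closes the group with a formal negative charge. The product `[N:6]#[C:2][c:8]1ccc([N+](=O)[O-])cc1` keeps the ring and the nitro group, but now C2 is the atom on the ring, and the cyano group ends in N6. C8-N6 breaks and C8-C2 forms, while N6 and C2 stay joined to each other.

The saddle point of this shift and the minima on both sides were optimised at B3LYP-D3(BJ)/def2-SVP in the gas phase, and every other level here is a single point on those geometries. A sceptic needs two things before trusting any barrier: how high is it, and how much does the number differ from level to level? One convention comes first: what follows is electronic energy at B3LYP-D3(BJ)/def2-SVP in the gas phase wherever nothing else is named, with each barrier counted from the reactant at its lowest located minimum.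

How high, then? The calculation gives a 42.6 kcal/mol barrier in electronic energy above the reactant at its lowest located minimum at B3LYP-D3(BJ)/def2-SVP in the gas phase. What does the same basis set give with the dispersion term absent? Here the step has a 42.4 kcal/mol barrier in electronic energy above the reactant at its lowest located minimum at B3LYP/def2-SVP//B3LYP-D3(BJ)/def2-SVP in the gas phase. And a second basis set, again with that term absent? The computed step then has a 39.4 kcal/mol barrier in electronic energy above the reactant at its lowest located minimum at B3LYP/6-31G(d)//B3LYP-D3(BJ)/def2-SVP in the gas phase. With the term present on that basis set, the step has a 39.6 kcal/mol barrier in electronic energy above the reactant at its lowest located minimum at B3LYP-D3(BJ)/6-31G(d)//B3LYP-D3(BJ)/def2-SVP in the gas phase. What does a third basis set give with the term present? The reactant there faces a 39.9 kcal/mol barrier in electronic energy above the reactant at its lowest located minimum at B3LYP-D3(BJ)/def2-TZVP//B3LYP-D3(BJ)/def2-SVP in the gas phase. And a different functional on that third basis set? The final level assigns the step a 37.5 kcal/mol barrier in electronic energy above the reactant at its lowest located minimum at ωB97M-V/def2-TZVP//B3LYP-D3(BJ)/def2-SVP in the gas phase.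

What separates the two sides of the step? In the same order of levels, the calculation yields a reaction energy of -18.7 kcal/mol in electronic energy between the separate, relaxed molecules of the two sides at B3LYP-D3(BJ)/def2-SVP in the gas phase, then a reaction energy of -18.9 kcal/mol in electronic energy between the separate, relaxed molecules of the two sides at B3LYP/def2-SVP//B3LYP-D3(BJ)/def2-SVP in the gas phase. The two levels on the second basis set bring a reaction energy of -20.7 kcal/mol in electronic energy between the separate, relaxed molecules of the two sides at B3LYP/6-31G(d)//B3LYP-D3(BJ)/def2-SVP in the gas phase and a reaction energy of -20.5 kcal/mol in electronic energy between the separate, relaxed molecules of the two sides at B3LYP-D3(BJ)/6-31G(d)//B3LYP-D3(BJ)/def2-SVP in the gas phase. The two levels on the third basis set bring a reaction energy of -20.1 kcal/mol in electronic energy between the separate, relaxed molecules of the two sides at B3LYP-D3(BJ)/def2-TZVP//B3LYP-D3(BJ)/def2-SVP in the gas phase and a reaction energy of -19.0 kcal/mol in electronic energy between the separate, relaxed molecules of the two sides at ωB97M-V/def2-TZVP//B3LYP-D3(BJ)/def2-SVP in the gas phase.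

How large is each shift of the barrier against the geometry's own level? For the level with the dispersion term absent, in electronic energy in the gas phase, the change from B3LYP-D3(BJ)/def2-SVP to B3LYP/def2-SVP//B3LYP-D3(BJ)/def2-SVP moves the barrier, counted from the reactant at its lowest located minimum, by 0.2 kcal/mol, which counts as about the same. On the second basis set, in electronic energy in the gas phase, the change from B3LYP-D3(BJ)/def2-SVP to B3LYP/6-31G(d)//B3LYP-D3(BJ)/def2-SVP lowers the barrier, counted from the reactant at its lowest located minimum, by 3.3 kcal/mol (this shift includes the effect of dropping the dispersion correction). With the term present on that basis set, in electronic energy in the gas phase, the change from B3LYP-D3(BJ)/def2-SVP to B3LYP-D3(BJ)/6-31G(d)//B3LYP-D3(BJ)/def2-SVP lowers the barrier, counted from the reactant at its lowest located minimum, by 3.0 kcal/mol. On the third basis set, in electronic energy in the gas phase, the change from B3LYP-D3(BJ)/def2-SVP to B3LYP-D3(BJ)/def2-TZVP//B3LYP-D3(BJ)/def2-SVP lowers the barrier, counted from the reactant at its lowest located minimum, by 2.7 kcal/mol. Finally, in electronic energy in the gas phase, the change from B3LYP-D3(BJ)/def2-SVP to ωB97M-V/def2-TZVP//B3LYP-D3(BJ)/def2-SVP lowers the barrier, counted from the reactant at its lowest located minimum, by 5.1 kcal/mol.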